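One reactant, `[CH:7]#[C:6][CH2:2][C:8](=[O:1])[OH:9]`, stands at the head of all three channels told here. The methylene carbon C2 links the acid carbon C8 to C6, which carries the triple bond to the terminal carbon C7. On C8 sit the carbonyl oxygen O1 and the hydroxyl oxygen O9. In each channel the reacting atoms form a ring of four atoms at the transition state, but the four atoms differ from channel to channel.

Channel 3 is drawn as `C#[C:6][CH2:2][C:8](O)=[O:1]>>C#[C:6][O:1][C:8](O)=[CH2:2]`. O1-C6 forms and C2-C6 breaks; C8-C2 rises to a double bond and C8-O1 drops to a single bond. The product side is one molecule, `C#COC(=C)O`.

Channel 1 is drawn as `C#[C:6][CH2:2][C:8](=O)[OH:9]>>O=[C:8]=[CH2:2].C#[C:6][OH:9]`. Here the hydroxyl oxygen O9 is the atom that bonds to C6: O9-C6 forms, C2-C6 and C8-O9 break, and C2-C8 rises to a double bond. The product side is two molecules, `[CH2:2]=[C:8]=O` and `C#[C:6][OH:9]`. Channels 3 and 1 thus both break C2-C6 and both bond an oxygen to C6, and they differ in which oxygen it is.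

Channel 2 is drawn as `O=[C:8](O)[CH2:2][C:6]#[CH:7]>>O=[C:8](O)[CH:7]=[C:6]=[CH2:2]`. No bond to oxygen is made or broken in it. C8-C7 forms and C2-C8 breaks, and the acid group stands on C7 in the product where it stood on C2 in the reactant. In the product C2-C6 is drawn double, and C6-C7, triple in the reactant, is drawn double too. The product side is one molecule, `C=C=CC(=O)O`.

Here by bond order is meant the Wiberg bond order in the IAO basis, at B3LYP-D3(BJ)/def2-SVP on the data set's geometries. Three questions stand open. How far have the forming and breaking bonds come at each transition state? How high is each barrier? In what do the three transition states differ from one another?

Now the saddle points, channel by channel. In channel 3 there are two bonds to watch, the forming O1-C6 and the breaking C2-C6. The optimised structure has O1-C6 at 1.47 Å and C2-C6 at 1.88 Å at the transition state of channel 3, and the two forming and breaking bonds have made 61% of their change in bond order on average. Channel 1 has three bonds to watch, the forming O9-C6 and the breaking C2-C6 and C8-O9. The calculation finds O9-C6 at 1.51 Å and C2-C6 at 1.55 Å and C8-O9 at 1.91 Å at the transition state of channel 1, and the three forming and breaking bonds have made 50% of their change in bond order on average. In channel 2 both bonds to watch stand at C8, the forming C8-C7 and the breaking C2-C8. The computed structure has C8-C7 at 2.12 Å and C2-C8 at 2.17 Å at the transition state of channel 2, and the two forming and breaking bonds have made 49% of their change in bond order on average.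

For the heights of the three saddle points, barriers are counted from the reactant as the data set optimised it on its own; unless something else is named they are given in electronic energy, in the gas phase, at B3LYP-D3/TZVP. The energies are the RGD1 data set's own, at B3LYP-D3/TZVP; the set assigned each saddle point to its reaction with a trained classifier and reports no path followed from any of them at a DFT level; bond orders and charges are ours, at B3LYP-D3(BJ)/def2-SVP on the data set's geometries. Channels 1 and 2 come side by side in the calculation: the barrier in electronic energy at B3LYP-D3/TZVP in the gas phase (above the reactant as the data set optimised it on its own) of channel 2 lies 10.7 kcal/mol below that of channel 1. No winner is named among these channels: the data set holds further channels from this reactant that are not told here. For the three channels, in rising order of the barrier in electronic energy at B3LYP-D3/TZVP in the gas phase (above the reactant as the data set optimised it on its own): channel 2, 78.6 kcal/mol; channel 1, 89.3 kcal/mol; channel 3, 97.6 kcal/mol.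

In what, then, do the transition states differ? One measure sets the bonds of each channel against one another: in rising order of the synchronicity at the transition state: channel 2, 0.54; channel 1, 0.67; channel 3, 0.80. Inside channel 1, the breaking C2-C6 is the bond to compare with the other two: at the transition state of channel 1, O9-C6 is further along than C2-C6, and at the transition state of channel 1, C8-O9 is further along than C2-C6. Inside channel 2, the two bonds at C8 give the comparison: at the transition state of channel 2, C8-C7 is less advanced than C2-C8, and C2-C8 at the transition state of channel 2, 2.17 Å, is longer than C8-C7, 2.12 Å. On the position of each saddle point, the transition state of channel 1 is central, the transition state of channel 2 is central, and the transition state of channel 3 is late.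

Now the product sides, in energy: in rising order of the reaction energy in electronic energy at B3LYP-D3/TZVP in the gas phase (between the molecules of the two sides, each as the data set optimised it on its own): channel 2, -7.6 kcal/mol; channel 3, 45.1 kcal/mol; channel 1, 48.9 kcal/mol. Does the reaction energy go along with the barrier among these channels? Among the three channels, in two of the three pairs that differ in both, the lower barrier in electronic energy at B3LYP-D3/TZVP in the gas phase goes with the lower reaction energy, in the other one with the higher: the two do not go one way together.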